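The bonds to be made and broken are labelled on the atoms of this drawing: `[CH3:8][OH:7].COC/[N:5]=[CH:1]/c1ccccc1>>[CH2:8]=[O:7].COC[NH:5][CH2:1]c1ccccc1`. As drawn, from left to right, this step is an uncatalysed transfer of two hydrogens from an alcohol to an imine. H8-C1 and H7-N5 are the new bonds on the product side, and H8-C8 and O7-H7 are gone from it. H8 passes from C8 to C1, and H7 passes from O7 to N5. On the left stand methanol and an imine. In methanol, C8 is a methyl carbon carrying three hydrogens, H8 among them, and O7 carries H7. In the imine, C1 is joined to N5 by a double bond; C1 also bears a phenyl ring and one hydrogen of its own, and N5 bears a methoxymethyl group through that group's methylene carbon. On the right stand formaldehyde and an amine. C8-O7 rises to a double bond, and C8 keeps two hydrogens. C1-N5 drops to a single bond. In the amine, C1 is a methylene carbon holding the phenyl ring, N5 and two hydrogens, one of them the former H8, while N5 holds C1, the former H7 and the methoxymethyl group. The energies are electronic, in the gas phase; only the level of the energy changes: the geometries are those of B3LYP-D3(BJ)/def2-SVP; by reaction energy is meant the difference between the separate, relaxed molecules of the two sides. From M06-2X/def2-TZVP to ωB97M-V/def2-TZVP this step's reaction energy goes from 2.6 kcal/mol to 0.6 kcal/mol; the shift is -2.0 kcal/mol. Within the class, over 168 counted steps, the median shift is -1.2 kcal/mol and eight of ten fall between -1.6 kcal/mol and -0.9 kcal/mol; this step, one of those counted, lies under that span. On a further step of the class, the estimate of the reaction energy at ωB97M-V/def2-TZVP is the value at M06-2X/def2-TZVP less 1.2 kcal/mol; the margin is 0.4 kcal/mol (how far the span above reaches from its median); the margin tells how well the one level can stand in for the other in this class, not how accurate either is. On this step: 2.6 kcal/mol less 1.2 kcal/mol gives 1.4 kcal/mol; at ωB97M-V/def2-TZVP the calculation gives 0.6 kcal/mol, 0.8 kcal/mol away, outside the margin.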